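`N1[CH2:5][C@@H:7]1[CH2:2][CH:3]=[O:1]`

Question: which bonds change, and between which atoms, when this aldehyde splits into two molecules? O1-H5 has to form, and C5-H5 and C2-C7 have to break in `N1[CH2:5][C@@H:7]1[CH2:2][CH:3]=[O:1]>>N1[CH:5]=[CH:7]1.[OH:1][CH:3]=[CH2:2]`. Sorted by what happens to the bonds, this step stands with steps that start from one molecule, from two public data sets, recomputed alike, in which likewise a hydrogen-oxygen bond forms, a carbon-carbon bond breaks, a carbon-hydrogen bond breaks, two carbon-carbon single bonds become double bonds and a carbon-oxygen double bond becomes a single bond. Membership goes by the changing bonds and by which of them share an atom, not by what else the molecule bears; the largest member has 10 non-hydrogen atoms.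

The reactant is an aldehyde: C3 bears one hydrogen, carries the double bond to O1 and is joined to the methylene carbon C2. C2 is joined to C7, a carbon of a three-membered ring completed by C5 and a nitrogen. C7 bears one hydrogen beside the side chain, C5 bears two hydrogens, H5 among them, and the ring nitrogen bears one hydrogen. H5 passes from C5 to O1, and C2-C7 breaks. C7-C5 rises to a double bond, C3-C2 rises to a double bond, and O1-C3 drops to a single bond. At the saddle point the reacting atoms O1, C3, C2, C7, C5 and H5 form a ring of six atoms. New in the products are a carbon-carbon double bond inside the three-membered ring, where C5 and C7 each bear one hydrogen, and an enol, in which O1 bears the former H5 and C2 is a methylene end.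

Barriers from the minimum at the reactant end of the path, in electronic energy, in the gas phase, on geometries optimised at B3LYP-D3(BJ)/def2-SVP. At M06-2X/def2-TZVP this step's barrier is 85.6 kcal/mol, at ωB97M-V/def2-TZVP 87.0 kcal/mol: a move by +1.4 kcal/mol. For that change the class's median is +2.1 kcal/mol over 32 steps computed alike; eight of ten lie between +1.1 kcal/mol and +2.7 kcal/mol; this step lies inside that span. The barrier at ωB97M-V/def2-TZVP of a next step computed alike is estimated by its barrier at M06-2X/def2-TZVP with the class's median added, give or take 1.0 kcal/mol: the sum lay that near in eight of ten or more of the steps counted. For this step the sum of 85.6 kcal/mol and the median is 87.7 kcal/mol; the barrier at ωB97M-V/def2-TZVP is 87.0 kcal/mol, 0.7 kcal/mol away, within the allowance; without the median the distance is 1.4 kcal/mol. This step belongs to the 32 steps counted.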